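Bonds to settle in `CC(C)[CH2:7][C@@H:9](C)[O:2][CH:8]=[O:3]>>CC(C)/[CH:7]=[CH:9]\C.[O:2]=[CH:8][OH:3]`: H7-O3, H7-C7 and C9-O2. The step drawn here, read from left to right, is an ester pyrolysis (syn elimination of an acid from a carboxylic or carbonic ester).

The left side is one molecule, the formate ester `CC(C)[CH2:7][C@@H:9](C)[O:2][CH:8]=[O:3]`; the right side holds two, the alkene `CC(C)/[CH:7]=[CH:9]\C` and formic acid `[O:2]=[CH:8][OH:3]`. H7-O3 is the new bond: H7 passes from C7 to O3, the carbonyl oxygen of the ester, and H7-C7 is gone. C9-O2 breaks, parting the carbon chain from the formate unit. C7-C9 rises to a double bond. Inside the formate unit, O2-C8 rises to a double bond and C8-O3 drops to a single bond, and O3 ends up as the hydroxyl oxygen of the acid. At the transition state the reacting atoms form a ring of six atoms. C9 is a stereocentre in the ester and carries a methyl group and one hydrogen; C7 carries an isopropyl group and a second hydrogen. In the alkene, the methyl and isopropyl groups stand cis across C7-C9.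

Electronic energies in the gas phase are used throughout; by reaction energy is meant the difference between the separate, relaxed molecules of the two sides; the two levels differ in how the energy is computed, not in the structures: the geometries are those of B3LYP-D3(BJ)/def2-SVP. For this step the calculation gives a reaction energy of 22.4 kcal/mol at B3LYP-D3(BJ)/def2-SVP and of 17.0 kcal/mol at B3LYP-D3(BJ)/def2-TZVP; that is a shift of -5.4 kcal/mol. Over 220 counted steps of this class, the shift has a median of -5.3 kcal/mol, eight of ten from -6.3 kcal/mol to -4.7 kcal/mol; this step, one of those counted, lies inside that span. On a further step of the class, take 5.3 kcal/mol off the value at B3LYP-D3(BJ)/def2-SVP, and the result estimates that step's reaction energy at B3LYP-D3(BJ)/def2-TZVP, allowing 1.0 kcal/mol (how far that span reaches from its median); the margin tells how well the one level can stand in for the other in this class, not how accurate either is. Applied to this step, the rule turns 22.4 kcal/mol into 17.1 kcal/mol (less 5.3 kcal/mol); at B3LYP-D3(BJ)/def2-TZVP the calculation gives 17.0 kcal/mol; the two values lie 0.1 kcal/mol apart, inside the margin.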